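A six-membered loop that falls apart into three fragments: that, the forecaster thought, was the way to see this step. I start from `C[N:7]([O:1][CH2:8][CH3:4])[CH3:3]` and follow the same line.

I read the drawn structures. H3 sits on C3, a methyl carbon on N7. N7 carries O1, O1 carries C8, C8 carries C4. The products are `[CH2:8]=[O:1]`, `[CH2:3]=[N:7]C` and `[CH4:4]`. C3-H3 breaks. C4-H3 forms. N7-O1 breaks. C8-C4 breaks. The reacting atoms close a ring of six atoms at the saddle point.

Now the forecaster's reasoning. The forecaster judged the nitrogen-oxygen bond to be the weakest of the breaking bonds, and it expected that bond to be well stretched at the saddle. The forecaster reasoned that the strong carbonyl and imine bonds being made should help the fragmentation. Against that, the forecaster argued that moving a hydrogen between two saturated carbons would be costly, mistakenly taking both as unactivated when C3 is α to nitrogen. It thought that cutting the ethyl carbon-carbon bond would add to the cost, and it expected no group in the molecule to ease it. The forecaster concluded that the barrier should be high, and it expected the weak nitrogen-oxygen bond to keep it under that of an all-carbon analogue. The hydrogen was expected to sit roughly midway between its two carbons, a little nearer to the one it leaves. With the hydrogen near the midpoint and the heavy-atom bonds partly broken, the forecaster pictured a central transition state.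

I go to the geometry and begin with the hydrogen. The optimised saddle point has a C4-H3 distance of 1.57 Å at the transition state. The forecast of 1.45 Å for C4-H3 is 0.12 Å shorter than the calculated value and counts as a hit. On the side it leaves, I find a C3-H3 distance of 1.23 Å.

Next the bond from nitrogen to oxygen. It starts from an N7-O1 distance of 1.43 Å at the reactant end of the path. At the saddle the calculation finds an N7-O1 distance of 2.02 Å at the transition state. For this length, the forecast of 1.85 Å for N7-O1 is 0.17 Å shorter than the calculated value. The ethyl bond shows a C8-C4 distance of 2.13 Å.

How high is the climb? A convention comes before any energy: the level is ωB97M-V/def2-TZVP//B3LYP-D3(BJ)/def2-SVP in the gas phase and the energies are given in electronic energy, unless something else is named; a barrier is counted from the minimum at the reactant end of the path. I commit to one number, and the computed result is a 91.4 kcal/mol barrier in electronic energy above the minimum at the reactant end of the path at ωB97M-V/def2-TZVP//B3LYP-D3(BJ)/def2-SVP in the gas phase. The blind forecast of 56.0 kcal/mol for the barrier in electronic energy above the minimum at the reactant end of the path at ωB97M-V/def2-TZVP//B3LYP-D3(BJ)/def2-SVP in the gas phase lies 35.4 kcal/mol under the calculated value.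

What remains is how far the bonds have come. A word on the measures: the bond orders are of Wiberg's kind, in the IAO basis and the charges are IAO charges, at B3LYP-D3(BJ)/def2-SVP. For the heavy atoms, N7-O1 has covered 62% of the way to its product bond order at the transition state, and C8-C4 has covered 55% of the way to its product bond order. For the hydrogen, C3-H3 has covered 37% of the way to its product bond order, and C4-H3 has covered 29% of the way to its product bond order. Over the whole set, the four forming and breaking bonds have made 46% of their change in bond order on average. As to where the saddle lies on the path, the blind forecast that the transition state would be central holds: the transition state is central.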